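Start with the groups on the reacting atoms, and read them off the reaction as drawn: `COc1ccccc1[SiH2:8][C:3](C)=[O:7]>>COc1ccccc1[SiH2:8][O:7][C:3]C`. As drawn, from left to right, this step is a 1,2-shift of silicon from carbon to oxygen in an acylsilane.

What do you see at silicon in the reactant, `COc1ccccc1[SiH2:8][C:3](C)=[O:7]`? Si8 carries four groups: two hydrogens, an aryl ring and the acyl carbon C3. The aryl ring is a benzene ring of six carbons, and a methoxy group stands on the ring carbon next to the one bonded to Si8, which places that methoxy group ortho to silicon. And what do you see at C3? It has three neighbours: Si8, a methyl group and O7, and O7 is joined to it by a double bond. O7 bears nothing but C3. You are looking at an acetyl group held on silicon through its carbon.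

Which bonds have to change? Take them one at a time. Si8-C3 breaks. Si8-O7 forms. C3-O7 drops to a single bond. Notice that C3 and O7 are neighbours in the reactant, and they stay bonded to each other throughout the change as drawn. The two hydrogens on silicon, the aryl ring with its methoxy group, and the methyl group on C3 are all carried along, and none of their bonds appears among the changes.

What is new in the product, `C[C:3][O:7][SiH2:8]c1ccccc1OC`? O7 now bridges Si8 and C3, and C3 bears just the methyl group and O7: two neighbours, no hydrogen, a divalent carbon.

On geometries from B3LYP-D3(BJ)/def2-SVP throughout: electronic energies in the gas phase, with barriers from the reactant at its lowest located minimum. From B3LYP-D3(BJ)/def2-SVP to ωB97M-V/def2-TZVP this step's barrier goes from 38.3 kcal/mol to 31.5 kcal/mol: by -6.8 kcal/mol. The class's own record, 43 steps computed alike: a median move of -7.1 kcal/mol, eight of ten from -7.8 kcal/mol to -6.7 kcal/mol: this step lies inside that span. What to allow for on a next step of this class computed alike: 0.7 kcal/mol around the barrier at B3LYP-D3(BJ)/def2-SVP with the class's median added, as in eight of ten or more of these steps. This step's own sum, 31.2 kcal/mol, misses its barrier at ωB97M-V/def2-TZVP by 0.3 kcal/mol: within the allowance; taken as it is, the barrier at B3LYP-D3(BJ)/def2-SVP misses that at ωB97M-V/def2-TZVP by 6.8 kcal/mol; this step is itself among the 43 steps counted.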